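`c1ccc([C:6](=[O:3])[N-:4][N+:8]#[C:9]c2ccco2)cc1`

Which bonds have to be made and broken, from C9 to O3 and along the C6-O3 and C9-N8 links, comes straight off the drawing: `c1ccc([C:6](=[O:3])[N-:4][N+:8]#[C:9]c2ccco2)cc1>>c1ccc(-[c:6]2[o:3][c:9](-c3ccco3)[n:8][n:4]2)cc1`. As drawn, from left to right, this step is a ring closure of an N-acyl nitrile imine to a 1,3,4-oxadiazole.

On the left stands one open-chain molecule. C6 is a carbonyl carbon, double-bonded to O3 and carrying a phenyl ring. C6 is singly bonded to N4, which bears a formal negative charge. N8 bears a formal positive charge and is triple-bonded to C9. C9 carries a furyl ring, joined through the ring carbon next to the furan oxygen. The chain O3, C6, N4, N8, C9 has O3 at one end and C9 at the other.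

The right side is again one molecule, with no formal charges, built on a five-membered ring of one oxygen, two nitrogens and two carbons. C9-O3 is the new bond, and it joins the two ends of the chain, so O3 is now bonded to both C6 and C9. Nothing is added and nothing leaves, so the two sides hold the same atoms. Take the ring written with alternating single and double bonds. There C6-O3 drops to a single bond, and N4-C6 rises to a double bond. C9-N8, a triple bond on the left, is a double bond on the right. The formal charges on N4 and N8 are gone.

Everything here is at B3LYP-D3(BJ)/def2-SVP in the gas phase, the geometries and harmonic frequencies too; throughout this class one molecule becomes another; for both reaction energies the reactant side's energy is taken off the product side's: a difference between the reactant and the product, each at its lowest located minimum; each species counts as an ideal gas at 1 atm, 298.15 K. This step's reaction energy: -31.4 kcal/mol in electronic energy, -27.8 kcal/mol in free energy; the correction is +3.6 kcal/mol. Of this correction +0.7 kcal/mol is zero-point energy and thermal enthalpy and +2.9 kcal/mol the entropy term. Whatever the class, over 14,077 computed steps in which one molecule becomes another, the largest with 26 non-hydrogen atoms, the median correction is 0.0 kcal/mol, four in five from -1.7 kcal/mol to +2.8 kcal/mol; a step of an unknown class can go by its electronic reaction energy alone, give or take 2.8 kcal/mol. In this one class 134 steps are counted: median correction +3.7 kcal/mol, four fifths of them between +3.3 kcal/mol and +4.4 kcal/mol; this step lies inside that range. Knowing the class sharpens the estimate: add 3.7 kcal/mol to the electronic reaction energy of a further step to reach the one in free energy, margin 0.7 kcal/mol (how far that range reaches from its median); the two margins come from how far the corrections scatter; the error of the level itself is in neither. This step by the coarser rule: -31.4 kcal/mol unchanged, against -27.8 kcal/mol from the calculation, a gap of 3.6 kcal/mol, outside that rule's margin of 2.8 kcal/mol. With the class's median instead, -31.4 kcal/mol plus 3.7 kcal/mol makes -27.7 kcal/mol, 0.1 kcal/mol away from the computed -27.8 kcal/mol, inside the class's margin of 0.7 kcal/mol; here the class's rule comes nearer. This step's electronic reaction energy is better taken from ωB97M-V/def2-TZVP, which on the same geometries gives -41.0 kcal/mol.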